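`CCOC(=O)C[CH2:9][C:7](=O)[N:6]=[N+:1]=[N-:2]`

Three bonds have to be made or broken here, C9-N6, C9-C7 and N6-N1, in this reaction: `CCOC(=O)C[CH2:9][C:7](=O)[N:6]=[N+:1]=[N-:2]>>CCOC(=O)C[CH2:9][N:6]=[C:7]=O.[N:1]#[N:2]`.

The step drawn here, read from left to right, is a Curtius rearrangement.

What are the molecules? On the left stands a single one, an acyl azide with an ethyl ester at the other end of its chain. Two methylene groups link the ester carbonyl to the acyl carbon C7, and C9 is the methylene carbon bonded to C7. On the right stand two molecules: an isocyanate carrying the same ethyl ester chain, and dinitrogen.

Which bonds are new and which are gone? C9-N6 forms, and C9 is then joined to N6 where the left side has it joined to C7. C9-C7 breaks. N6-N1 breaks, and N1 and N2 make up the dinitrogen, joined by a triple bond. C7-N6 rises to a double bond.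

What sits at the reacting atoms? C9 carries two hydrogens and is bonded to the second methylene carbon. C7 carries a doubly bonded oxygen. In the azide, N1 bears a formal positive charge and N2 a formal negative charge; the dinitrogen on the right bears neither.

All energies are electronic energies in the gas phase; the geometries come from B3LYP-D3(BJ)/def2-SVP and stay the same at both levels; a reaction energy is the difference between the separate, relaxed molecules of the two sides.

At B3LYP-D3(BJ)/def2-SVP this step's reaction energy is -42.8 kcal/mol; at B3LYP-D3(BJ)/def2-TZVP it is -47.0 kcal/mol: a shift of -4.2 kcal/mol.

Within the class, over 224 counted steps, the median shift is -4.8 kcal/mol, with eight of ten between -5.4 kcal/mol and -4.5 kcal/mol; among those counted, this step lies over that span.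

For a further step of this class, its reaction energy at B3LYP-D3(BJ)/def2-SVP less 4.8 kcal/mol stands for the one at B3LYP-D3(BJ)/def2-TZVP; the margin is 0.6 kcal/mol, that span's farthest reach from its median; what the margin covers is the shift's spread among the counted steps, not the error of either level.

Worked on this step, -42.8 kcal/mol less 4.8 kcal/mol makes -47.6 kcal/mol; at B3LYP-D3(BJ)/def2-TZVP the calculation gives -47.0 kcal/mol, a gap of 0.6 kcal/mol, inside the margin; since the margin is the span's longer side, a step beyond the end nearer the median can still lie inside it.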